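Let us put the structures on the board and take our time with them: `c1cc(Cl)ccc1[C@@H](CC[N:1](C)C)n1ncnn1.[CH2:2](C(=O)NC)[Cl:6]>>CNC(=O)[CH2:2][N+:1](CC[C@@H](n1ncnn1)c1ccc(cc1)Cl)(C)C.[Cl-:6]`.

The forecaster reasoned that the nitrogen N1 of the neutral amine would attack the methylene carbon C2 from the rear. It pictured chloride leaving in the same concerted act. The forecaster reasoned that two neutral molecules would give a cation and an anion here, with nothing around to take up that separation of charge. That separation should push the barrier up and should make the transition state late. The forecaster expected the neighbouring carbonyl group to help by activating C2. The forecaster thought the amide hydrogen could turn toward the departing chloride and hold it. The forecaster assumed that bringing two molecules together would cost extra free energy on top of the electronic barrier. For the geometry, the forecaster inferred that a late transition state would stretch C2-Cl6 well beyond its normal length. The forecaster expected N1-C2 to stay longer than the final bond but to be substantially formed. The forecaster judged that activation by the carbonyl group would keep N1-C2 from being as short as in the least assisted cases.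

What happens here is a displacement of halide from an alkyl halide by a tertiary amine.

We read the drawing once more. N1 carries two methyl groups and a chain whose third carbon bears a chlorophenyl ring and a tetrazole ring. The chloroacetamide has Cl6 on C2, and C2 stands next to the carbonyl group of the amide. Between the two sides, N1-C2 forms and C2-Cl6 breaks. In the product N1 bears four carbons and a positive charge, and Cl6 is a chloride ion.

Now we turn to the calculation.

OrbMol v2 (a neural network potential) supplied both energies and geometries.

Values are gas-phase free energy (1 atm, 298 K, low modes after Grimme), measured from the separate molecules, unless said otherwise.

How high is the climb? The computation returns a barrier of 35.3 kcal/mol. The blind guess of 29.0 kcal/mol for the barrier turned out 6.3 kcal/mol too low. The path started from a single initial conformer.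

Next we look at the bonds themselves. GFN2-xTB yielded both the charges and the Wiberg bond orders. The two changing bonds show a bond order of 0.36 for N1-C2 in the transition state and a bond order of 0.50 for C2-Cl6. Across the two molecules, the substrate has given up charge at the saddle point, and the chloroacetamide has taken up charge at the transition state.

That leaves the lengths on the board. Take the breaking bond, where the optimised structures have a C2-Cl6 length of 1.79 Å at the path's reactant end and a C2-Cl6 distance of 2.32 Å at the saddle. The guess of 2.38 Å for C2-Cl6 turned out 0.06 Å too long. On the forming bond we read an N1-C2 distance of 1.51 Å at the path's product end and an N1-C2 distance of 2.02 Å at the transition state. The forecast of 2.02 Å for N1-C2 was right to the printed digit. The potential approximates ωB97M-V in def2-TZVPD.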